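`C[C:9](O)=[O:4].O[CH:6]=[CH2:7]`

A methyl group and a hydroxyl group sit on the carbonyl carbon C9 of one partner, a hydroxyl group sits on the alkene carbon C6 of the other, and next to C6 stands C7, a bare methylene end: `C[C:9](O)=[O:4].O[CH:6]=[CH2:7]>>C[C@@:9]1(O)[O:4][CH2:7][C@H:6]1O`. This step is classed by the bonds that change in it: a carbon-carbon bond forms, a carbon-oxygen bond forms, a carbon-carbon double bond becomes a single bond and a carbon-oxygen double bond becomes a single bond; the other members are steps that start from two molecules, taken from a public data set and computed anew, that share this pattern. The class takes in which changing bonds share an atom and leaves out all else in a structure; in size the members go up to 10 non-hydrogen atoms. One molecule is acetic acid, `C[C:9](=[O:4])O`, with C9 as its carboxyl carbon and O4 as the oxygen double-bonded to that carbon. The other is vinyl alcohol, `[CH2:7]=[CH:6]O`, a two-carbon alkene whose C6 bears one hydrogen beside its hydroxyl group and whose C7 bears two hydrogens. The two double bonds meet crosswise. The new bond C9-C6 forms between the carboxyl carbon and the alkene carbon with the hydroxyl group. The new bond O4-C7 forms between the carbonyl oxygen and the methylene end. C6-C7 drops to a single bond, and C9-O4 drops to a single bond. New in the product, `C[C@@:9]1(O)[O:4][CH2:7][C@H:6]1O`, is a four-membered ring of one oxygen and three carbons, an oxetane. C9 now bears the methyl group and a hydroxyl group besides its two ring bonds, and C6 bears a hydroxyl group and a hydrogen; both are stereocentres as drawn. On geometries from B3LYP-D3(BJ)/def2-SVP throughout: electronic energies in the gas phase, with barriers from the separated molecules. At B3LYP-D3(BJ)/def2-SVP this step's barrier is 69.4 kcal/mol, at ωB97M-V/def2-TZVP 71.0 kcal/mol: a move by +1.6 kcal/mol. That move has a median of +1.0 kcal/mol in its class (193 steps computed alike) and runs from -0.5 kcal/mol to +3.1 kcal/mol in eight of ten: this step lies inside that span. The class moves by +1.0 kcal/mol in the median, by less than its allowance; on a single step the median may help or not; what carries over to a next step computed alike is the barrier at B3LYP-D3(BJ)/def2-SVP plus the class's median, with an allowance of 2.1 kcal/mol, as an estimate of the barrier at ωB97M-V/def2-TZVP: it held in eight of ten or more of these steps. Left as it stands, this step's 69.4 kcal/mol at B3LYP-D3(BJ)/def2-SVP lies 1.6 kcal/mol from its barrier at ωB97M-V/def2-TZVP; once the median is added the distance is 0.6 kcal/mol (the sum: 70.4 kcal/mol): within the allowance. This step is itself among the 193 steps counted.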